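`N[CH:2]([OH:4])[CH:1]=[CH2:7]`

The ring in which the bonds change holds four atoms at the saddle point: C2, C1, C7 and O4, in the step `N[CH:2]([OH:4])[CH:1]=[CH2:7]>>N/[CH:2]=[CH:1]/[CH2:7][OH:4]`.

Read the two sides of the arrow. On the left, C2 carries the amino group and the hydroxyl oxygen O4, and C1 links C2 to the terminal methylene carbon C7 through a double bond. On the right, O4 is bonded to C7 and the amino group stays on C2. The bond C2-O4 breaks and the bond C7-O4 forms. C7-C1 drops to a single bond and C2-C1 rises to a double bond. The oxygen passes from one end of a chain of three carbons to the other, so reactant and product are isomers.

Where do the structures of this path come from? The saddle point and the minima on both sides were optimised at B3LYP-D3(BJ)/def2-SVP, in gas phase. Every other level in this text is a single point on those geometries.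

How high does the saddle point stand? For all the energies that come next, the level is B3LYP-D3(BJ)/def2-SVP in the gas phase and the energies are given in electronic energy, unless something else is named; a barrier is counted from the minimum at the reactant end of the path. The step costs a barrier of 59.2 kcal/mol in electronic energy above the minimum at the reactant end of the path at B3LYP-D3(BJ)/def2-SVP in the gas phase.

How do the two ends of the path stand against each other? Between them the calculation has a 1.0 kcal/mol reaction energy in electronic energy between the minima at the two ends of the path at B3LYP-D3(BJ)/def2-SVP in the gas phase.

What comes out when the structures of the path are taken to M06-2X/def2-TZVP? The single point on the saddle point and its minima gives a barrier of 63.4 kcal/mol in electronic energy above the minimum at the reactant end of the path at M06-2X/def2-TZVP//B3LYP-D3(BJ)/def2-SVP in the gas phase. For the two ends, these single points give a 1.8 kcal/mol reaction energy in electronic energy between the minima at the two ends of the path at M06-2X/def2-TZVP//B3LYP-D3(BJ)/def2-SVP in the gas phase. What is the shift against the level of the geometry? Set against B3LYP-D3(BJ)/def2-SVP, M06-2X/def2-TZVP//B3LYP-D3(BJ)/def2-SVP raises the barrier, counted from the minimum at the reactant end of the path, by 4.2 kcal/mol, both in electronic energy in the gas phase.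

One further level remains open: what does ωB97M-V/def2-TZVP give for the saddle point? Here the step costs a barrier of 59.6 kcal/mol in electronic energy above the minimum at the reactant end of the path at ωB97M-V/def2-TZVP//B3LYP-D3(BJ)/def2-SVP in the gas phase. The two ends of the path stand apart by a 2.6 kcal/mol reaction energy in electronic energy between the minima at the two ends of the path at ωB97M-V/def2-TZVP//B3LYP-D3(BJ)/def2-SVP in the gas phase. And the shift for this last level? Set against B3LYP-D3(BJ)/def2-SVP, ωB97M-V/def2-TZVP//B3LYP-D3(BJ)/def2-SVP moves the barrier, counted from the minimum at the reactant end of the path, by 0.4 kcal/mol, which counts as about the same, both in electronic energy in the gas phase.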